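Note to self, for rereading. Bonds that change in `N/[N:7]=[N:8]/[CH2:4][C:9](N)=O>>N[N:7]([N:8]=[CH2:4])[C:9](N)=O`: C9-N7 forms and C4-C9 breaks. C4-N8 rises to a double bond and N7-N8 drops to a single bond. Reading the drawing, the carbonyl carbon C9 starts on C4, with its amide nitrogen and oxygen attached, and ends on N7. The amino group stays on N7, which ends with three neighbours: the amino nitrogen, N8 and C9. C4 is left as a methylene end on N8. At the saddle point the reacting atoms C4, N8, N7 and C9 form a ring of four atoms.

The saddle point and the minima on both sides were optimised at B3LYP-D3(BJ)/def2-SVP in the gas phase; every other level in these notes is a single point on those geometries. Open for now: how high is the saddle point over the reactant end, what does the step cost from end to end, and how far do those numbers differ from level to level?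

What follows is electronic energy at B3LYP-D3(BJ)/def2-SVP in the gas phase wherever nothing else is named, with each barrier counted from the minimum at the reactant end of the path. Starting from `N/N=N/CC(N)=O`, the climb comes out as a barrier in electronic energy above the minimum at the reactant end of the path at B3LYP-D3(BJ)/def2-SVP in the gas phase that comes to 68.9 kcal/mol. From that minimum to the one holding `C=NN(N)C(N)=O`, the calculation has a reaction energy in electronic energy between the minima at the two ends of the path at B3LYP-D3(BJ)/def2-SVP in the gas phase that comes to 14.3 kcal/mol.

Now the single points. Next is B3LYP/def2-SVP, with the same basis set and the dispersion term left off. Here the saddle point stands at a barrier in electronic energy above the minimum at the reactant end of the path at B3LYP/def2-SVP//B3LYP-D3(BJ)/def2-SVP in the gas phase that comes to 70.0 kcal/mol. The two minima on the same footing give a reaction energy in electronic energy between the minima at the two ends of the path at B3LYP/def2-SVP//B3LYP-D3(BJ)/def2-SVP in the gas phase that comes to 15.5 kcal/mol. Set against B3LYP-D3(BJ)/def2-SVP, B3LYP/def2-SVP//B3LYP-D3(BJ)/def2-SVP raises the barrier, counted from the minimum at the reactant end of the path, by 1.1 kcal/mol, both in electronic energy in the gas phase.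

What remains is ωB97M-V/def2-TZVP, with another functional and another basis set. Its single points yield a barrier in electronic energy above the minimum at the reactant end of the path at ωB97M-V/def2-TZVP//B3LYP-D3(BJ)/def2-SVP in the gas phase that comes to 72.8 kcal/mol. End to end, the step stands at a reaction energy in electronic energy between the minima at the two ends of the path at ωB97M-V/def2-TZVP//B3LYP-D3(BJ)/def2-SVP in the gas phase that comes to 17.3 kcal/mol. Set against B3LYP-D3(BJ)/def2-SVP, ωB97M-V/def2-TZVP//B3LYP-D3(BJ)/def2-SVP raises the barrier, counted from the minimum at the reactant end of the path, by 3.9 kcal/mol, both in electronic energy in the gas phase.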